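A: Here is the problem. Take `C/N=C1\[O:8][C@H:9]2C[C@@H:5]12>>C/N=C1\[O+:8]=[C-:9]C[CH2:5]1`. What follows is enthalpy at B97-D3/def2-mSVP in the gas phase wherever nothing else is named, with each barrier counted from the reactant as the data set optimised it. The energies at B97-D3/def2-mSVP are those of the data set of Grambow, Pattanaik and Green; the set checked that the motion of the imaginary mode fits the bonds that change and reports no path followed down from the saddle point; bond orders, charges and any energy named at B3LYP-D3(BJ)/def2-SVP are ours, on the data set's geometries. How high is the barrier, and what are the lengths of C5-H9, C9-H9 and C9-C5 at the transition state?

B: Read me the structures.

A: The reactant is bicyclic. C9 carries H9, is bonded to O8 and shares a three-membered carbon ring with C5 and a methylene group. C5 is also bonded to the carbon of the imine group, which bears O8. In the product the three-membered ring is gone and one five-membered ring is left. C9 is drawn with a negative formal charge and a double bond to a positively charged O8.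

B: Which bonds change, then?

A: C9-C5 breaks. C9-H9 breaks and C5-H9 forms. H9 changes its place between two neighbouring carbons.

B: What shape does the saddle point have?

A: C5, H9 and C9 are the reacting atoms, so they form a ring of three atoms.

B: Where does H9 sit between the two carbons, and how wide is the carbon-carbon gap?

A: The calculation gives 1.32 Å for C5-H9 and 1.42 Å for C9-H9 and 1.90 Å for C9-C5 at the transition state. For scale, the calculation has C9-H9 measuring 1.09 Å in the reactant as the data set optimised it and C9-C5 measuring 1.51 Å.

B: Is H9 nearer to one carbon?

A: Yes: C9-H9 at the transition state, 1.42 Å, is longer than C5-H9, 1.32 Å.

B: How far has each bond changed? Say what you count in.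

A: Here bond orders are Wiberg bond orders in the IAO basis and charges are IAO charges, at B3LYP-D3(BJ)/def2-SVP on the data set's geometries. On each bond's share: C5-H9 stands at 52% of its change in bond order at the transition state, C9-H9 stands at 55% of its change in bond order, and C9-C5 stands at 52% of its change in bond order.

B: What of the transition state as a whole?

A: The calculation finds that on average the three forming and breaking bonds stand at 53% of their change in bond order, and this is a central transition state.

B: The drawing gives O8-C9 a double bond in the product. What does the saddle point show?

A: The calculation gives O8-C9 with a bond order of 1.00 at the transition state.

B: Does charge collect on C9?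

A: The calculation puts 0.08 e on C9 in the reactant as the data set optimised it. The saddle point has 0.00 e on C9 at the transition state.

B: Now the energy. How high is the climb?

A: The calculation gives a 50.1 kcal/mol barrier in enthalpy at B97-D3/def2-mSVP in the gas phase (above the reactant as the data set optimised it).

B: Where does the product stand, and what does the way back cost?

A: The calculation gives a reaction energy of 8.9 kcal/mol in enthalpy at B97-D3/def2-mSVP in the gas phase (between the two sides as the data set optimised them). The back reaction has a reverse barrier of 41.3 kcal/mol in enthalpy at B97-D3/def2-mSVP in the gas phase (above the product as the data set optimised it).

The answer: a barrier of 50.1 kcal/mol in enthalpy at B97-D3/def2-mSVP in the gas phase (above the reactant as the data set optimised it); C5-H9 at 1.32 Å and C9-H9 at 1.42 Å and C9-C5 at 1.90 Å at the transition state.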